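In `c1ccc([N+:8](=[CH2:4])[O-:5])cc1.C[CH:1]=[CH2:9]>>C[C@@H:1]1[CH2:4][N:8](c2ccccc2)[O:5][CH2:9]1`, two bonds have to be made: C4-C1 and O5-C9. C4-N8 drops to a single bond, and C1-C9 drops to a single bond. The phenyl group stays on N8, the methyl group stays on C1, and the new ring holds five atoms: C1, C4, N8, O5 and C9. The step drawn here, read from left to right, is a 1,3-dipolar cycloaddition of a nitrone to an alkene. The transition state treated here is the endo one.

How high is the barrier of this step? Which kind of energy does that height refer to, and from which starting point is it counted? Each number below belongs to one and the same saddle point. As the convention for what comes, the level is ωB97M-V/def2-TZVP//B3LYP-D3(BJ)/def2-SVP in the gas phase, the energies are given in electronic energy and a barrier is counted from the separated molecules, unless something else is named. On this basis the calculation gives an 11.3 kcal/mol barrier above the separated molecules, in electronic energy at ωB97M-V/def2-TZVP//B3LYP-D3(BJ)/def2-SVP in the gas phase.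

What happens to this height as the bare electronic energy gives way to the other kinds of energy? Zero-point energy is the vibrational energy that a molecule keeps even at absolute zero, in the ground state of each of its vibrations. With that term included, the count comes to a 13.0 kcal/mol barrier above the separated molecules, in electronic energy with zero-point energy at ωB97M-V/def2-TZVP//B3LYP-D3(BJ)/def2-SVP in the gas phase. The enthalpy count stands at a 12.3 kcal/mol barrier above the separated molecules, in enthalpy at ωB97M-V/def2-TZVP//B3LYP-D3(BJ)/def2-SVP in the gas phase. How far does free energy carry the number? The harmonic treatment brings a 25.5 kcal/mol barrier above the separated molecules, in free energy (harmonic, 1 atm) at ωB97M-V/def2-TZVP//B3LYP-D3(BJ)/def2-SVP in the gas phase. At B3LYP-D3(BJ)/def2-SVP in the gas phase, free energy (harmonic, 1 atm) in place of electronic energy raises the barrier, counted from the separated molecules, by 14.2 kcal/mol. The low modes are the next thing to settle. Their treatment after Grimme takes the count to a 26.0 kcal/mol barrier above the separated molecules, in free energy (low modes after Grimme, 1 atm) at ωB97M-V/def2-TZVP//B3LYP-D3(BJ)/def2-SVP in the gas phase. The standard state comes last. The harmonic treatment in the second standard state comes to a 23.6 kcal/mol barrier above the separated molecules, in free energy (harmonic, 1 M) at ωB97M-V/def2-TZVP//B3LYP-D3(BJ)/def2-SVP in the gas phase. The Grimme treatment in that state comes to a 24.1 kcal/mol barrier above the separated molecules, in free energy (low modes after Grimme, 1 M) at ωB97M-V/def2-TZVP//B3LYP-D3(BJ)/def2-SVP in the gas phase.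

Every number so far is counted from the separated molecules. What happens when the count starts from the complex of the two partners? That minimum at the reactant end of the path is a starting point of its own. From there the saddle point shows a 14.9 kcal/mol barrier above the complex of the two partners, in electronic energy at ωB97M-V/def2-TZVP//B3LYP-D3(BJ)/def2-SVP in the gas phase. The free-energy counterpart is a 17.9 kcal/mol barrier above the complex of the two partners, in free energy (low modes after Grimme, 1 atm) at ωB97M-V/def2-TZVP//B3LYP-D3(BJ)/def2-SVP in the gas phase. The harmonic treatment has a 19.0 kcal/mol barrier above the complex of the two partners, in free energy (harmonic, 1 atm) at ωB97M-V/def2-TZVP//B3LYP-D3(BJ)/def2-SVP in the gas phase. How far apart do the two zeros lie? Counted from the complex of the two partners the barrier in electronic energy at B3LYP-D3(BJ)/def2-SVP in the gas phase is 5.1 kcal/mol higher than counted from the separated molecules. One caution: in a basis of this size each partner borrows the other's basis functions once the two are close, which lowers the complex and the transition state by a few kcal/mol against the separated molecules (basis-set superposition).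

The path then ends in the ring of `C[C@H]1CON(c2ccccc2)C1`. The calculation reaches a reaction energy that comes to -34.4 kcal/mol between the minima at the two ends of the path, in electronic energy at ωB97M-V/def2-TZVP//B3LYP-D3(BJ)/def2-SVP in the gas phase. The geometry level shows a reaction energy that comes to -30.6 kcal/mol between the minima at the two ends of the path, in electronic energy at B3LYP-D3(BJ)/def2-SVP in the gas phase.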